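`C[C@H:1]1[C:6](C2OCCO2)=[CH:4][CH2:5][S:2]1(=O)=O`

A methyl group sits on C1 and a dioxolane ring on C6. C1 and C5 are both bonded to the sulfur S2, which carries two oxygens, and C6 is double-bonded to C4, while C5 is a methylene carbon. The reactant is thus a five-membered ring with one sulfur atom in it. The reaction as drawn is `C[C@H:1]1[C:6](C2OCCO2)=[CH:4][CH2:5][S:2]1(=O)=O>>C/[CH:1]=[C:6](/C1OCCO1)[CH:4]=[CH2:5].O=[S:2]=O`.

As drawn, from left to right, this step is a cheletropic loss of sulfur dioxide from a 3-sulfolene to a diene.

C1-S2 and C5-S2 break, C1-C6 and C4-C5 rise to double bonds, and C6-C4 drops to a single bond. The forecaster reasoned that both sigma bonds to sulfur would have to give way before the new pi system was complete, and that this would create the barrier. The forecaster expected the methyl group on C1 to weaken C1-S2 and to put the barrier slightly below that of the parent ring. From the structures one would expect the electronic energy to climb toward the products, since two carbon-sulfur sigma bonds would be traded for one extra carbon-carbon pi bond and a lone pair on sulfur.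

The level is ωB97M-V/def2-TZVP//B3LYP-D3(BJ)/def2-SVP in the gas phase and the energies are given in electronic energy, unless something else is named; a barrier is counted from the reactant at its lowest located minimum. The climb to the saddle point has a barrier in electronic energy above the reactant at its lowest located minimum at ωB97M-V/def2-TZVP//B3LYP-D3(BJ)/def2-SVP in the gas phase that comes to 36.7 kcal/mol. The blind forecast of 33.0 kcal/mol for the barrier in electronic energy above the reactant at its lowest located minimum at ωB97M-V/def2-TZVP//B3LYP-D3(BJ)/def2-SVP in the gas phase lies 3.7 kcal/mol under the calculated value.

The first correction leaves a barrier in electronic energy with zero-point energy above the reactant at its lowest located minimum at ωB97M-V/def2-TZVP//B3LYP-D3(BJ)/def2-SVP in the gas phase that comes to 34.7 kcal/mol. The enthalpy of activation is the enthalpy of the saddle point minus that of the reactant, each made up of the electronic energy, the zero-point energy and the thermal terms at constant pressure. The next entry is a barrier in enthalpy above the reactant at its lowest located minimum at ωB97M-V/def2-TZVP//B3LYP-D3(BJ)/def2-SVP in the gas phase that comes to 35.1 kcal/mol. Then comes a barrier in free energy (harmonic, 1 atm) above the reactant at its lowest located minimum at ωB97M-V/def2-TZVP//B3LYP-D3(BJ)/def2-SVP in the gas phase that comes to 34.5 kcal/mol. The low-mode treatment gives a barrier in free energy (low modes after Grimme, 1 atm) above the reactant at its lowest located minimum at ωB97M-V/def2-TZVP//B3LYP-D3(BJ)/def2-SVP in the gas phase that comes to 34.3 kcal/mol. A change of standard state gives a barrier in free energy (harmonic, 1 M) above the reactant at its lowest located minimum at ωB97M-V/def2-TZVP//B3LYP-D3(BJ)/def2-SVP in the gas phase that comes to 34.5 kcal/mol. The same change, applied to the low-mode treatment, gives a barrier in free energy (low modes after Grimme, 1 M) above the reactant at its lowest located minimum at ωB97M-V/def2-TZVP//B3LYP-D3(BJ)/def2-SVP in the gas phase that comes to 34.3 kcal/mol.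

Turning to the functional and basis set, keeping the structures of the saddle point and of the minima on both sides as B3LYP-D3(BJ)/def2-SVP gave them, the barrier in electronic energy above the reactant at its lowest located minimum in the gas phase is 20.6 kcal/mol at B3LYP-D3(BJ)/def2-SVP, 28.8 kcal/mol at PBE0-D3(BJ)/def2-SVP, 31.9 kcal/mol at ωB97X-D/6-311+G(d,p) and 36.7 kcal/mol at ωB97M-V/def2-TZVP. Going from B3LYP-D3(BJ)/def2-SVP to PBE0-D3(BJ)/def2-SVP//B3LYP-D3(BJ)/def2-SVP, in electronic energy in the gas phase, raises the barrier, counted from the reactant at its lowest located minimum, by 8.2 kcal/mol. Likewise, going from B3LYP-D3(BJ)/def2-SVP to ωB97X-D/6-311+G(d,p)//B3LYP-D3(BJ)/def2-SVP, in electronic energy in the gas phase, raises the barrier, counted from the reactant at its lowest located minimum, by 11.3 kcal/mol.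

Continuum models come last: going from the gas phase to a conductor-like polarizable continuum model of acetonitrile at B3LYP-D3(BJ)/def2-SVP, in electronic energy, raises the barrier, counted from the reactant at its lowest located minimum, by 2.8 kcal/mol, and going from the gas phase to the SMD (solvation model based on density) continuum model of acetonitrile at B3LYP-D3(BJ)/def2-SVP, in electronic energy, raises the barrier, counted from the reactant at its lowest located minimum, by 2.7 kcal/mol. For the second solvent, going from the gas phase to a conductor-like polarizable continuum model of toluene at B3LYP-D3(BJ)/def2-SVP, in electronic energy, raises the barrier, counted from the reactant at its lowest located minimum, by 1.6 kcal/mol, and going from the gas phase to the SMD (solvation model based on density) continuum model of toluene at B3LYP-D3(BJ)/def2-SVP, in electronic energy, raises the barrier, counted from the reactant at its lowest located minimum, by 1.4 kcal/mol.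

The path ends with a reaction energy of 13.7 kcal/mol in electronic energy between the minima at the two ends of the path at ωB97M-V/def2-TZVP//B3LYP-D3(BJ)/def2-SVP in the gas phase. The geometry's own functional yields a reaction energy of 0.2 kcal/mol in electronic energy between the minima at the two ends of the path at B3LYP-D3(BJ)/def2-SVP in the gas phase. The step has a reaction energy of 20.2 kcal/mol in electronic energy between the separate, relaxed molecules of the two sides at ωB97M-V/def2-TZVP//B3LYP-D3(BJ)/def2-SVP in the gas phase. The blind forecast of 15.0 kcal/mol for the reaction energy in electronic energy between the separate, relaxed molecules of the two sides at ωB97M-V/def2-TZVP//B3LYP-D3(BJ)/def2-SVP in the gas phase lies 5.2 kcal/mol under the calculated value.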